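Let us start with what the forecaster had in hand, and what it lacked. It could see the structures, the bonds that change, the level, the medium and the question. It could see no energy, no distance and no bond order from the calculation. You start from the same drawing: `COC[C@H:4](C)[OH:3].C/[CH:1]=[N:6]/C>>COC[C:4](C)=[O:3].C[CH2:1][NH:6]C`

As drawn, from left to right, this step is an uncatalysed transfer of two hydrogens from an alcohol to an imine. Partner A is `COC[C@H:4](C)[OH:3]`, which bears C4, O3, H4 and H3, and partner B is `C/[CH:1]=[N:6]/C`, which bears C1 and N6.

Read the drawing with me. In partner A, C4 carries a methyl group, a methoxymethyl group, O3 and H4, and O3 carries H3. In partner B, C1 and N6 are joined by a double bond, and each of them carries a methyl group. What has to change? H4-C4 and O3-H3 break, while H4-C1 and H3-N6 form. C4-O3 rises to a double bond, and C1-N6 drops to a single bond. On the right you end up with a ketone bearing the same methyl and methoxymethyl groups, and with an amine whose nitrogen N6 carries the former H3, a methyl group and an ethyl group.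

What can you reason from this alone? The forecaster reasoned that no metal or acid would be there to organise the transfer. It thought of two bonds breaking while two form as a further cost in the barrier, and it guessed a figure above the complex of the two partners. The forecaster assumed that trading alcohol and imine for ketone and amine would be close to neutral. The forecaster inferred that the transition state should sit near the middle of the path. It guessed one length for the forming H4-C1 and one for the breaking O3-H3 at that point.

So how high is the climb? What follows is electronic energy at M06-2X/def2-TZVP on geometries from B3LYP-D3(BJ)/def2-SVP in the gas phase wherever nothing else is named, with each barrier counted from the complex of the two partners. In the calculation, the barrier in electronic energy above the complex of the two partners in the gas phase, always with the saddle point and the minima on both sides as optimised at B3LYP-D3(BJ)/def2-SVP, comes to 31.7 kcal/mol at B3LYP-D3(BJ)/def2-SVP, 32.9 kcal/mol at B3LYP-D3(BJ)/def2-TZVP, 29.9 kcal/mol at PBE0-D3(BJ)/def2-SVP, 35.4 kcal/mol at ωB97X-D/6-311+G(d,p) and 37.2 kcal/mol at M06-2X/def2-TZVP. The blind forecast of 38.0 kcal/mol for the barrier in electronic energy above the complex of the two partners at M06-2X/def2-TZVP//B3LYP-D3(BJ)/def2-SVP in the gas phase lies 0.8 kcal/mol over the calculated value and counts as a hit.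

The overall step comes with a -1.2 kcal/mol reaction energy in electronic energy between the minima at the two ends of the path at M06-2X/def2-TZVP//B3LYP-D3(BJ)/def2-SVP in the gas phase. What does each partner pay at the saddle point? The electronic distortion energy of partner A at B3LYP-D3(BJ)/def2-SVP in the gas phase, 64.5 kcal/mol, is larger than that of partner B, 10.2 kcal/mol. Against that cost the calculation sets an electronic interaction energy of -54.4 kcal/mol between the two distorted partners at the transition state at B3LYP-D3(BJ)/def2-SVP in the gas phase. And the frontier orbitals? The gap from the HOMO of partner B to the LUMO of partner A at B3LYP-D3(BJ)/def2-SVP, 8.0 eV, is larger than the gap from the HOMO of partner A to the LUMO of partner B at B3LYP-D3(BJ)/def2-SVP, 7.2 eV.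

Now look at the saddle point itself. It has a single imaginary frequency of 1009i cm-1, and the path runs in one stage. The charges are IAO charges and the bond orders are of Wiberg's kind, in the IAO basis, at B3LYP-D3(BJ)/def2-SVP. Next, the charge carried across. Partner A has taken up 0.04 e of charge at the transition state, and partner B has given up 0.04 e of charge at the transition state. At the carbinol carbon the calculation pairs 0.12 e on C4 at the reactant end of the path with 0.22 e on C4 at the transition state.

How far have the bonds come? The bond order of H4-C1 at the transition state, 0.33, is smaller than that of H3-N6, 0.60, and the bond order of O3-H3 at the transition state, 0.29, is smaller than that of H4-C4, 0.58. The two bonds between heavy atoms show a bond order of 1.27 for C4-O3 at the transition state and a bond order of 1.41 for C1-N6. Follow H4 through its two bonds: H4-C1 has covered 35% of the way to its product bond order, and H4-C4 has covered 38% of the way to its product bond order. Then follow H3: H3-N6 has covered 62% of the way to its product bond order, and O3-H3 has covered 63% of the way to its product bond order. On average the four forming and breaking bonds stand at 49% of their change in bond order, and the optimised structure comes with a synchronicity of 0.83 at the transition state. The blind forecast that the transition state would be central holds: the transition state is central.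

Last come the lengths. Take the forming bond at C1, where the calculation pairs an H4-C1 distance of 1.12 Å at the product end of the path with an H4-C1 distance of 1.52 Å at the transition state. The forecast of 1.40 Å for H4-C1 is 0.12 Å shorter than the calculated value. The saddle point also has an H3-N6 distance of 1.15 Å and an H4-C4 distance of 1.27 Å. Then comes the hydroxyl bond at O3, where the computed path couples an O3-H3 distance of 0.98 Å at the reactant end of the path with an O3-H3 distance of 1.37 Å at the transition state. The forecast of 1.20 Å for O3-H3 is 0.17 Å shorter than the calculated value.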